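`C[C:6](C)([NH2:4])[C@@H:7](N)[C:3](=O)O`

Which bonds are made and broken among C3, N4, C6 and C7 in `C[C:6](C)([NH2:4])[C@@H:7](N)[C:3](=O)O>>C[C:6](C)=[CH:7]N.O=[C:3](O)[NH2:4]`?

The steps of one class all share one pattern of changing bonds between the same elements; in this step a carbon-nitrogen bond forms, a carbon-carbon bond breaks, a carbon-nitrogen bond breaks and a carbon-carbon single bond becomes a double bond; the members are steps that start from one molecule, taken from two public data sets and computed anew. Membership goes by the changing bonds and by which of them share an atom, not by what else the molecule bears; the largest member has 10 non-hydrogen atoms.

Which atoms carry those changes? C3-N4 forms, C7-C3 breaks, C6-N4 breaks, and C6-C7 rises to a double bond. At the saddle point the reacting atoms form a ring of four atoms.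

What is the starting molecule? It is an amino acid with amino groups on two neighbouring carbons. C7 is its alpha carbon, a stereocentre bearing one hydrogen, an amino group and the carboxylic acid group, whose carbon is C3. C6 is the neighbouring carbon: it bears two methyl groups and the amino group whose nitrogen is N4.

What comes out? Two molecules. N4 now stands on C3, which also bears the carbonyl oxygen and the hydroxyl group: this molecule is carbamic acid. The other product is an enamine, with the new double bond between C6, bearing the two methyl groups, and C7, bearing one hydrogen and the amino group.

The two barriers told here count from the minimum at the reactant end of the path; in this class one molecule passes through the saddle point; all at B3LYP-D3(BJ)/def2-SVP in the gas phase, the geometries and harmonic frequencies too. Vibrations keep half a quantum each even at absolute zero: the zero-point energy; its change on the way to the saddle point goes into the barrier. A correction of -2.6 kcal/mol leads from this step's barrier of 55.9 kcal/mol in electronic energy to 53.3 kcal/mol with zero-point energy.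

Over 387 counted steps of the class: a median correction of -2.6 kcal/mol, -3.4 kcal/mol to -1.6 kcal/mol for four in five; this step's correction lies inside that range. Taking 2.6 kcal/mol off the electronic barrier of each of these steps gave the one with zero-point energy to within 1.0 kcal/mol in at least four cases in five: the margin to keep. On this step the rule predicts 53.3 kcal/mol, the calculation finds 53.3 kcal/mol, 0.0 kcal/mol away, inside the margin.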